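`C/[N+:3]([CH2-:9])=[CH:5]\[C:2](C)=O.CS[C:6]#[C:8]C>>CS[C:6]1=[C:8](C)[C@@H:5]([C:2](C)=O)[N:3](C)[CH2:9]1`

`C[N+:3](=[CH2:5])[CH2-:9].CS[C:6]#[C:8]C>>CS[C:6]1=[C:8](C)[CH2:5][N:3](C)[CH2:9]1`

The pair shown is made of two reactions of a single class: each time, from left to right as drawn, a 1,3-dipolar cycloaddition of an azomethine ylide to an alkyne.

One change between the two: on C5 the acetyl member carries an acetyl group, bonded through its carbonyl carbon C2, and the hydrogen member carries a hydrogen in that place. Left-hand side, acetyl member: an azomethine ylide in which N3 bears a methyl group, a positive formal charge and a double bond to C5, with a negative formal charge on the methylene end C9. Left-hand side, hydrogen member: that ylide with two hydrogens on C5. The partner in both is one alkyne, with a methylthio group on C6 and a methyl group on C8. Right-hand side, each member: a ring of five atoms, running C5, N3, C9, C6, C8. What is new there: the bonds C5-C8 and C9-C6. For both members, C8-C6 is triple on the left and double on the right, C5-N3 drops to a single bond, and the formal charges on N3 and C9 are gone. The changed group sits directly on C5, on both sides, an atom whose bonds change: on the left at the end of the double bond to N3, on the right in the ring between N3 and C8.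

For both members the reaction energy is taken between the separate, relaxed molecules of the two sides, right-hand side less left-hand side; at neither level is a structure relaxed again: reactants and products stand as optimised at B3LYP-D3(BJ)/def2-SVP; a difference of 1.0 kcal/mol or less is too close to call; above that, the lower reaction energy is the more negative or less positive one; neither the kind of energy nor the medium changes: each number is an electronic reaction energy in the gas phase.

The acetyl member's reaction energy at B3LYP-D3(BJ)/def2-SVP amounts to -71.1 kcal/mol, the hydrogen member's to -85.5 kcal/mol; the hydrogen member's reaction energy is the lower of the two, by 14.4 kcal/mol.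

At B3LYP-D3(BJ)/def2-TZVP the acetyl member shows a reaction energy of -63.6 kcal/mol, the hydrogen member one of -77.5 kcal/mol: the hydrogen member is lower in reaction energy by 13.9 kcal/mol.

On paper, the hydrogen member's reaction forwards and the acetyl member's backwards add up to an exchange, whose energy is the hydrogen member's reaction energy less the acetyl member's.

As the level changes, the acetyl member's reaction energy shifts by +7.5 kcal/mol, the hydrogen member's by +8.0 kcal/mol; the difference between the two changes by 0.5 kcal/mol, from -14.4 kcal/mol to -13.9 kcal/mol.

The count for this class covers 876 pairs built from 582 reactions: one reaction energy shifts by 7.4 kcal/mol and a pair's difference by 0.4 kcal/mol (median sizes); in eight pairs out of ten the difference changes by 0.9 kcal/mol at most; a lower member can be named at B3LYP-D3(BJ)/def2-SVP in 763 pairs: at B3LYP-D3(BJ)/def2-TZVP the same member is lower in 738, the other in none, and the call is too close in 25; the pairs counted for the class include this pair.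

If a further pair from the class is to be judged, no correction is applied: the difference at B3LYP-D3(BJ)/def2-SVP is taken over at B3LYP-D3(BJ)/def2-TZVP, and eight times out of ten that misses by 0.9 kcal/mol or less; of the 763 ranked pairs the ranking survives in 738; one reaction energy alone shifts by 7.4 kcal/mol in the median, at least double the 0.4 kcal/mol of a difference; what is measured is the change of level, not the error of either level.

This pair's own difference changes by 0.5 kcal/mol between the two settings, within the rule's 0.9 kcal/mol; at B3LYP-D3(BJ)/def2-SVP as at B3LYP-D3(BJ)/def2-TZVP, the lower reaction energy belongs to the hydrogen member.

How often such an estimate holds was counted on some computed cases of the class; for further cases it may hold less often.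

With the geometries unchanged, a better level, ωB97M-V/def2-TZVP, gives reaction energies of -75.4 kcal/mol for the acetyl member and -87.1 kcal/mol for the hydrogen member.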